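What exactly is drawn? The reaction is `COc1cc(O)cc([C@H]([C@@H]2CO[C@@H](c3ccc(O)c(OC)c3)[C@@H]2CO)[OH:2])c1.CN(C)c1cc[n+:3]([C:7](C)=O)cc1.CC(C)C(=O)[O-:1]>>COc1cc(O)cc([C@H]([C@@H]2CO[C@@H](c3ccc(O)c(OC)c3)[C@@H]2CO)[O:2][C:7](C)=O)c1.CC(C)C(=O)[OH:1].CN(C)c1cc[n:3]cc1`. On the left, the ring nitrogen N3 carries the acetyl group through C7 and a formal positive charge. The hydroxyl oxygen O2 of the substrate carries H2, and O1 of the isobutyrate bears a formal negative charge. On the right, O2 is bonded to C7, the former H2 sits on O1, and N3 is a neutral ring nitrogen. The change drawn is an acyl transfer from an acyl pyridinium ion to an alcohol, with a carboxylate taking the proton.

What has to be known? The height of the barrier, and the lengths of O2-C7 and O2-H2 in the transition structure. The forecaster was given the structures, the changing bonds, the method and what was asked, but no number. The forecaster expected a tightly bound ion pair on the left, with a large Coulomb attraction in the gas phase. The forecaster judged the acyl pyridinium a very good acylating agent, but it reasoned that the dimethylamino group would temper its electrophilicity. The forecaster expected a further cost from the ring next to the alcohol carbon. It reasoned that the carboxylate would have to move away from the acyl centre to act as a base, and that the carbonyl would have to pyramidalise. The forecaster concluded that these costs and the loss of ion-pair stabilisation would fix the height of the barrier. The forecaster reasoned that the activated carbonyl would need only a partial approach once the alcohol lost its proton. It expected O2-C7 to be long beside a normal single bond. The forecaster reasoned that the carboxylate would be a strong base in the gas phase, and it argued that the oxygen would grow more acidic as it bonded to the cationic acyl carbon. The forecaster concluded that H2 should be substantially in flight toward O1 and that O2-H2 should be clearly stretched.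

For what comes next, the measure is gas-phase electronic energy, from the minimum on the reactant side; at the reactant end the molecules lie together as a single complex. The energies and coordinates were produced by OrbMol v2 (a neural network potential). The potential aims to copy ωB97M-V with def2-TZVPD. A small network taught on like steps at the potential's target DFT level adjusted the electronic energies and left the geometries unchanged.

How high does the barrier lie? The computation yields a barrier of 16.6 kcal/mol. The blind forecast of 12.0 kcal/mol for the barrier ended up 4.6 kcal/mol too low. And the balance of the step? Here the computed energies show an energy of reaction of -10.0 kcal/mol between the path's two minima, where the products stay together as one complex. The start is one located arrangement of the partners, in one conformer, which need not be the lowest.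

Now the bonds. GFN2-xTB gave the bond orders, of Wiberg's kind. What is there of the new bond O2-C7 in the transition state? The computed answer is a bond order of 0.34 for O2-C7 in the transition structure. The optimised geometries have O2-C7 of length 1.34 Å at the path's product end and an O2-C7 distance of 1.94 Å at the transition state. The guess of 1.65 Å for O2-C7 ended up 0.29 Å too short.

What of C7-N3, the bond that breaks at the acyl carbon? The structures show C7-N3 at 1.46 Å at the reactant end and a C7-N3 distance of 1.52 Å at the saddle point. With these goes a bond order of 0.83 for C7-N3.

How near is H2 to O1? The geometries give an H2-O1 length of 1.02 Å at the end of the path and an H2-O1 distance of 1.16 Å in the transition structure. Beside that stands a bond order of 0.49 for H2-O1.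

And O2-H2, the bond that is lost? The calculation assigns a bond order of 0.33 for O2-H2. For its length, the structures carry an O2-H2 distance of 0.98 Å at the path's start and an O2-H2 distance of 1.25 Å in the transition state. The forecast of 1.30 Å for O2-H2 was 0.05 Å too long. Zero-point energy is missing from the electronic energies, and a hydrogen moves in this step. The drawing leaves out a hydrogen bond from the former H2 to N3, present at the end. The drawing leaves out a hydrogen bond from a hydroxyl hydrogen of the substrate that stays on its atom to a carboxylate oxygen of the isobutyrate (two bonds from O1), present at the start. The path ends with the pyridine off the carbon, and a shallow adduct in between cannot be ruled out at the reference level.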